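The forecaster could see the drawn structures and was given the bonds that change; it could see no number from any calculation.

The reaction as drawn is `[N:8]1(CCC(CC1)C)CC/N=C1/[C@@]2(C)C(C)([C@@H](C1)CC2)C.[Br:1][CH2:6]C=C>>C=C[CH2:6][N@+:8]1(CC/N=C2\C[C@H]3CC[C@]2(C)C3(C)C)CC[C@@H](C)CC1.[Br-:1]`.

The drawing shows an SN2 attack on an alkyl halide by a tertiary amine.

N8 is the ring nitrogen of the substrate, and a two-carbon arm joins it to the imine. C6 is the methylene carbon of the allyl bromide, bonded to Br1 and to the vinyl group. N8-C6 forms and C6-Br1 breaks. Two neutral molecules stand on the left; a cation charged at N8 and a bromide anion stand on the right.

What would somebody expect from these structures alone? The forecaster reasoned that two neutral molecules would become a charge-separated pair, with nothing but their mutual attraction to ease the cost. It expected the vinyl group beside C6 and the weak carbon-bromine bond to lower the barrier below that of a plain primary alkyl bromide. It reasoned that the groups around N8 would obstruct the approach, and that this would cost some energy. The forecaster pictured a clearly stretched carbon-bromine bond at the saddle point. It expected the forming nitrogen-carbon bond to be clearly longer than a finished one, because the groups around N8 and the allylic stabilisation would keep it from shortening.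

What is the barrier? The source of geometries and energies is OrbMol v2, a neural network potential. Barriers count from the complex of the two partners, as gas-phase free energy (Grimme's treatment of low modes, 1 atm and 298 K), if nothing else is said. The calculation gives a barrier of 26.2 kcal/mol. The blind guess of 18.0 kcal/mol for the barrier lay 8.2 kcal/mol too low. The barrier rests on a single starting conformer.

What does the saddle point look like around C6? The optimised structure shows N8-C6-Br1 at 162° in the transition structure.

Wiberg bond orders and charges were computed with GFN2-xTB. How far have the two bonds changed at the saddle point? The same structure carries a bond order of 0.35 for N8-C6 at the saddle point and a bond order of 0.44 for C6-Br1.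

Which way has charge moved between the two molecules? The substrate has given up charge at the transition state, and the allyl bromide has taken up charge at the saddle point.

Now the lengths of the two bonds. The reactants show C6-Br1 measuring 1.96 Å at the reactant end of the path. The saddle point has a C6-Br1 length of 2.56 Å in the transition structure. The guess of 2.50 Å for C6-Br1 was 0.06 Å too short.

The other bond is N8-C6. The product shows an N8-C6 distance of 1.52 Å at the path's end. The transition state carries N8-C6 measuring 2.00 Å in the transition state. The forecast of 2.10 Å for N8-C6 ended up 0.10 Å too long. The potential was fitted to ωB97M-V in def2-TZVPD.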